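How high is the barrier when a pyridine ring nitrogen bonds to the end of the azide chain beside it?

The step as drawn is `CC(=O)N(C)c1cc[n:5][c:1]([N:8]=[N+:3]=[N-:6])c1>>CC(=O)N(C)c1cc[n:5]2[c:1](c1)[n:8][n:3][n:6]2`.

As drawn, from left to right, this step is an azide-tetrazole ring closure.

Which bonds have to change? N5 is the ring nitrogen, and C1 next to it carries the chain N8, N3, N6, with N6 at the open end. The new bond is N5-N6. No bond breaks in the drawing. The product has a five-membered ring fused to the six-membered one.

What stands near the reacting atoms? The ring also carries an amide group, joined through its nitrogen, on the carbon across from N5. The hydrogen-bearing ring carbon beside C1 separates that group from the azide.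

Throughout, by bond order is meant the Wiberg bond order in the IAO basis, by charge the IAO charge, at B3LYP-D3(BJ)/def2-SVP.

How far has the new bond come at the saddle point, and what has happened to the two bonds of the chain on either side of it? The optimised structure has N5-N6 measuring 1.99 Å at the transition state, with N5-N6 with a bond order of 0.44, C1-N8 with a bond order of 1.17 and N3-N6 with a bond order of 2.09. In the closed ring the calculation finds N5-N6 measuring 1.36 Å at the product end of the path. N5-N6 stands at 37% of its change in bond order at the transition state.

Where does this point lie on the path? The transition state is early, and the path has a single stage.

What becomes of the charge on the two atoms that meet? The ring nitrogen carries -0.33 e on N5 at the reactant end of the path and -0.19 e on N5 at the transition state. The end of the chain carries -0.14 e on N6 at the reactant end of the path and -0.07 e on N6 at the transition state.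

Now the height of the climb. The level is ωB97M-V/def2-TZVP//B3LYP-D3(BJ)/def2-SVP in the gas phase and the energies are given in electronic energy, unless something else is named; a barrier is counted from the reactant at its lowest located minimum. For this step the computed profile has a 20.6 kcal/mol barrier in electronic energy above the reactant at its lowest located minimum at ωB97M-V/def2-TZVP//B3LYP-D3(BJ)/def2-SVP in the gas phase.

Does a surrounding medium change that height? Going from the gas phase to the SMD (solvation model based on density) continuum model of acetonitrile at B3LYP-D3(BJ)/def2-SVP, in electronic energy, lowers the barrier, counted from the reactant at its lowest located minimum, by 2.9 kcal/mol.

Where does the step end? The open chain and the closed ring are separated by a reaction energy in electronic energy between the separate, relaxed molecules of the two sides at ωB97M-V/def2-TZVP//B3LYP-D3(BJ)/def2-SVP in the gas phase that comes to -3.7 kcal/mol.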